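Let us put both structures on the board and read what sits where. The reactant is `C[C:5](=[O:7])[C:8](CO)([OH:2])[CH:1]=O`, the product `C[C:5]([OH:7])([CH:1]=O)[C:8](CO)=[O:2]`. C8 is a carbon with four different neighbours: a hydroxymethyl group, the hydroxyl oxygen O2 with its hydrogen H2, the formyl carbon C1, and the ketone carbon C5. C5 in turn carries a methyl group and the carbonyl oxygen O7. So the two carbons that matter are directly joined, one bearing a hydroxyl group, the other a carbonyl group, and in the product these two roles are exchanged.

What has to happen for that exchange? The formyl group moves across: C8-C1 breaks and C5-C1 forms. The hydrogen moves across as well: O2-H2 breaks and O7-H2 forms. On the oxygen side of the drawing, C8-O2 rises to a double bond and C5-O7 drops to a single bond. If we trace the reacting atoms round, C1, C8, O2, H2, O7 and C5, we count a ring of six atoms at the transition state.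

That leaves us with questions. Does the hydrogen travel with the formyl group or on its own schedule? Where on the path does the transition state lie? How high is the climb?

Two conventions before any number goes up. On the energies, the level is B3LYP-D3(BJ)/def2-SVP in the gas phase and the energies are given in electronic energy, unless something else is named; a barrier is counted from the minimum at the reactant end of the path. On the bonds, by bond order is meant the Wiberg bond order in the IAO basis, by charge the IAO charge.

We begin at the reactant end and look at the four bonds that are made or broken, with an eye on where H2 stands between its two oxygens. The calculation finds that at 1% of the stretch of the path in which the bonds change the electronic energy at B3LYP-D3(BJ)/def2-SVP in the gas phase is 11.3 kcal/mol above the minimum at the reactant end of the path, with C5-C1 at 2.25 Å (bond order 0.05), O7-H2 at 1.72 Å (0.10), C8-C1 at 1.60 Å (0.84), O2-H2 at 0.99 Å (0.76).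

Now the sequence of the hydrogen and the incoming carbon. For the bond that gives up the hydrogen, along the path O2-H2 changes before C5-C1. For the two bonds to H2 themselves, along the path O2-H2 and O7-H2 change together.

Where is the top? The calculation places it so that the transition state lies at 39% of the stretch of the path in which the bonds change. The climb to it comes out as a barrier in electronic energy above the minimum at the reactant end of the path at B3LYP-D3(BJ)/def2-SVP in the gas phase that comes to 39.7 kcal/mol. On the same geometries the second method gives a barrier in electronic energy above the minimum at the reactant end of the path at ωB97M-V/def2-TZVP//B3LYP-D3(BJ)/def2-SVP in the gas phase that comes to 41.9 kcal/mol.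

Beyond the top, the thing to look at is the formyl carbon C1 between its old partner C8 and its new partner C5, and which oxygen holds H2 by then. On that side of the path, at 74% of the stretch of the path in which the bonds change the electronic energy at B3LYP-D3(BJ)/def2-SVP in the gas phase is 30.5 kcal/mol above the minimum at the reactant end of the path, with C5-C1 at 1.87 Å (bond order 0.59), O7-H2 at 0.98 Å (0.78), C8-C1 at 2.10 Å (0.15), O2-H2 at 1.87 Å (0.08).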